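Student: How firm is the barrier of this step from one calculation to the next?

Tutor: The bonds to be made in `COC(=O)[c:4]1c(=O)o[cH:8][cH:5][cH:2]1.c1csc([CH:7]=[CH2:9])n1>>COC(=O)[C@:4]12C(=O)O[C@H:8]([CH:5]=[CH:2]1)[C@@H:7](c1nccs1)[CH2:9]2` are C4-C9 and C8-C7, and the drawing breaks none. As drawn, from left to right, this step is a Diels-Alder reaction of a 2-pyrone with an alkene. Start with the pyrone, a six-membered ring holding one oxygen atom and a lactone carbonyl group. Going round from that carbonyl carbon, the ring runs through C4, C2, C5 and C8 and closes at the ring oxygen, which is bonded to C8. C4 bears a methyl ester group, while C2, C5 and C8 each bear one hydrogen. These four carbons form the diene, with C4 and C8 as its ends. The alkene partner is a vinyl group on a thiazole ring: C7 bears one hydrogen and is bonded to the ring carbon between sulfur and nitrogen, and C9 is a terminal methylene carbon. C4-C2, C5-C8 and C9-C7 each drop to a single bond, and C2-C5 rises to a double bond. What is new in the product is a six-membered carbocycle of C4, C9, C7, C8, C5 and C2, spanned by the lactone bridge between C4 and C8. C4 is now a quaternary carbon, and C8 bears hydrogen, oxygen and C7.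

Both barriers are electronic energies in the gas phase, counted from the separated molecules, on geometries from B3LYP-D3(BJ)/def2-SVP. Between M06-2X/def2-TZVP and ωB97M-V/def2-TZVP this step's barrier moves by -0.4 kcal/mol: from 18.3 kcal/mol to 17.9 kcal/mol. That move has a median of +0.1 kcal/mol in its class (180 steps computed alike) and runs from -0.3 kcal/mol to +0.4 kcal/mol in eight of ten: this step lies under the lower end of that span. In the median the class hardly moves, by +0.1 kcal/mol: what matters is the allowance; for a next step computed alike expect the barrier at ωB97M-V/def2-TZVP within 0.4 kcal/mol of its barrier at M06-2X/def2-TZVP plus the class's median: the sum lay that near in eight of ten or more of the steps counted. If nothing is added, this step's barrier at M06-2X/def2-TZVP is 0.4 kcal/mol off the one at ωB97M-V/def2-TZVP; adding the median gives 18.4 kcal/mol and leaves 0.5 kcal/mol: outside the allowance; for this one step adding the median widens the miss. This step belongs to the 180 steps counted.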